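Can you walk me through this reaction, step by step along its path?

Gladly. We begin at the reactant end of the path, with the molecule on the left of the arrow exactly as drawn: `C[C@@:8](c1cc(F)cc(F)c1)([CH2:5][CH:2]=[CH2:6])[CH:9]=[CH2:7]>>C/[C:8](c1cc(F)cc(F)c1)=[CH:9]\[CH2:7][CH2:6][CH:2]=[CH2:5]`. In that reactant, C8 carries four groups: a methyl group, a difluorophenyl ring, the methylene carbon C5 and the carbon C9. C5 is bonded to C2, and C2 has a double bond to C6. C9 has a double bond to C7. Reading along the atoms gives a chain of six carbons, C6, C2, C5, C8, C9 and C7, with a double bond at each end of it.

The step drawn here, read from left to right, is a Cope rearrangement.

Now compare the two sides of the arrow. C6-C7 forms, joining the two ends of the chain. C5-C8 breaks, in the middle of the chain. C2-C5 rises to a double bond. C8-C9 rises to a double bond. C6-C2 drops to a single bond. C9-C7 drops to a single bond. Two matters remain for the calculation: where the transition state lies, and how the bond changes are ordered.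

One convention, so that you can read the numbers: here the level is B3LYP-D3(BJ)/def2-SVP in the gas phase, energies are told in electronic energy and a barrier is measured from the minimum at the reactant end of the path, save where something else is named. Bond orders are Wiberg bond orders in the IAO basis.

Now take C6 and C7, the two ends of the chain, and the bond C5-C8 in the middle of it. At 4% of the stretch of the path in which the bonds change, the electronic energy at B3LYP-D3(BJ)/def2-SVP in the gas phase is 17.8 kcal/mol above the minimum at the reactant end of the path, with C6-C7 at 2.78 Å (bond order 0.02), C5-C8 at 1.73 Å (0.85).

Where does the transition state lie? Judged by how far the bond changes have come at the transition state, 48% on average (under 40% early, over 60% late), the transition state is central; the per cent of the stretch says where it lies on the way, which is another measure. The climb to it comes out as a barrier of 34.5 kcal/mol above the minimum at the reactant end of the path, in electronic energy at B3LYP-D3(BJ)/def2-SVP in the gas phase. Right beside it stands a barrier of 44.4 kcal/mol above the minimum at the reactant end of the path, in electronic energy at ωB97M-V/def2-TZVP//B3LYP-D3(BJ)/def2-SVP in the gas phase. At the saddle point the reacting atoms form a ring of six atoms, and they lie roughly as in the boat form of cyclohexane, not as in its chair form.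

Which of the two bonds has come further at that saddle point? At the transition state, C6-C7 is less advanced than C5-C8.

And do the bonds change together or one after the other? Along the path C5-C8 changes before C6-C7. To put positions on this, C5-C8 reaches half of its change at 39% of the stretch of the path in which the bonds change, and C6-C7 reaches half of its change at 63% of that stretch. The path has a single stage.

Look again at C6-C7 and C5-C8. At 74% of the stretch of the path in which the bonds change, the electronic energy at B3LYP-D3(BJ)/def2-SVP in the gas phase is 27.8 kcal/mol above the minimum at the reactant end of the path, with C6-C7 at 2.07 Å (bond order 0.65), C5-C8 at 2.54 Å (0.11).

The path goes on beyond the point at 74% of that stretch: the energy there is still 33.9 kcal/mol above the minimum at the product end of the path. The step as a whole comes with a reaction energy of -6.1 kcal/mol between the minima at the two ends of the path, in electronic energy at B3LYP-D3(BJ)/def2-SVP in the gas phase.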